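`[Pd+:6]<-1<-2([c:5]3cc(cc(N/C(=N/C4CCCC4)NC#N)c3)Cl)(<-[CH2:1]=[CH:2]2C#N)<-[P:3](CC[P:4]1(C(C)C)C(C)C)(C(C)C)C(C)C`

Start with what the step leaves alone: P3 and P4 stay on Pd6, the nitrile stays on C2, and the aromatic ring keeps its chlorine and its cyanoguanidine arm, which joins the ring through nitrogen and ends in a cyclopentyl group. The step, drawn in full, is `[Pd+:6]<-1<-2([c:5]3cc(cc(N/C(=N/C4CCCC4)NC#N)c3)Cl)(<-[CH2:1]=[CH:2]2C#N)<-[P:3](CC[P:4]1(C(C)C)C(C)C)(C(C)C)C(C)C>>[Pd+:6]<-1<-2<-3(<-[P:3](C(C)C)(C(C)C)CC[P:4]3(C(C)C)C(C)C)[C@@H:2]([CH2:1][c:5]13cc(N/C(NC#N)=N/C1CCCC1)cc(Cl)[cH]32)C#N`. Before the step, Pd6 carries the ring carbon C5, the alkene C1-C2 through both of its carbons, and the phosphorus atoms P3 and P4. The step is the shift of an aryl carbon from cationic palladium to a bound alkene. In the drawing, C1 is the terminal carbon of the alkene and C2 is the carbon bearing the nitrile. As drawn, C5-C1 forms, Pd6-C1 breaks and Pd6-C5 loosens. After the step, C1 links C2 to the ring, and C2, now a stereocentre bearing a hydrogen, is bonded to Pd6. A neural network potential named OrbMol v2 produced both geometries and energies. In the starting complex Pd6 bears bis(diisopropylphosphino)ethane. The whole carries one positive charge overall, with no counterion. At the start C5 stands across Pd6 from P3, at the end C2 from P4, and no rearranged form was computed. At the start the alkene already lies near the plane of the other ligands, and the cost of turning it from an upright form is not counted. At the end the ring that moved is held side-on by Pd6, through C5 and a neighbouring carbon, drawn as two arrows.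

The forecaster saw the structures, the type of step, the method and a remark on the start, and no number. The forecaster read the step as a migration of C5 onto C1, the electrophilic end of the polarised alkene, which left the metal on C2, the carbon stabilised by the nitrile. It judged that little rotation was needed, that bond reorganisation made up the barrier, and that the cationic charge and the compact chelate favoured migration. The isopropyl groups, it reasoned, pushed the aryl towards the alkene, but their strong donation made the metal less electrophilic, and an electron-poor alkene held through back-donation somewhat resisted slippage. The ring substituents, meta to C5, seemed of minor effect, and the forecaster settled on a moderate barrier. For the overall energy, it weighed the lost metal-aryl and alkene pi bonds against the new carbon-carbon sigma and metal-alkyl bonds, and it credited the ring's hold on the metal with recovering some stabilisation. It placed the saddle point moderately early to central, with Pd6-C5 only slightly stretched, as the ipso carbon stayed bridged.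

The calculation can now be read against that reasoning, beginning with the carbon skeleton. C5-C1 is 2.69 Å before the step, 2.04 Å at the saddle point and 1.52 Å after the step. The guess for C5-C1 at the saddle point, 2.02 Å, ended up 0.02 Å too short. Before the step C2-C1 is 1.36 Å, at the saddle point 1.43 Å, after the step 1.53 Å. Now the metal. Pd6-C5 runs from 2.06 Å before the step to 2.15 Å in the transition state. The forecast of 2.14 Å for Pd6-C5 in the transition structure proved 0.01 Å too short. At the transition state Pd6-C1 measures 2.31 Å; it is 2.37 Å before the step and 2.74 Å after the step. At the saddle point Pd6-C2 is 2.14 Å, after the step 2.09 Å. The angle C5-Pd6-C2 runs from 105° before the step to 91° in the transition structure. At the saddle point Pd6-P3 reads 2.31 Å; it is 2.38 Å before the step and 2.24 Å after the step. OrbMol v2 approximates ωB97M-V/def2-TZVPD; a small network taught at this level on similar steps corrected its electronic energies. A final distance remains: Pd6-P4 is 2.28 Å before the step, 2.33 Å at the saddle and 2.37 Å after the step. The scale is gas-phase electronic energy, from the starting form. The step has an 8.0 kcal/mol barrier. The barrier rests on one initial conformer. On the barrier the forecaster said 15.0 kcal/mol, which is 7.0 kcal/mol too high. The second minimum sits 24.1 kcal/mol below the first. On the end minus the start the forecaster named -15.0 kcal/mol, which is 9.1 kcal/mol too high. The same profile gives 32.1 kcal/mol for the reverse step. Just this step of the cycle was computed.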